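Take the ring as drawn, `COC(=O)[C:8]1=[C:6](C2CCC2)[CH2:4][O:2][C:7](=O)[CH2:3]1`. It has six members: C3, C7, O2, C4, C6 and C8. C8 carries the methyl ester group, C6 carries the cyclobutyl group, and these two carbons share the ring's double bond. C7 is the carbonyl carbon, bonded to O2 and to the methylene C3, while the other methylene, C4, is bonded to O2.

The whole change as drawn is `COC(=O)[C:8]1=[C:6](C2CCC2)[CH2:4][O:2][C:7](=O)[CH2:3]1>>COC(=O)[C:8]([C:6](C1CCC1)=[CH2:4])=[CH2:3].O=[C:7]=[O:2]`. C3-C7 and C4-O2 break, and C7 leaves with O2 and its carbonyl oxygen as carbon dioxide. C3-C8 and C6-C4 each rise to a double bond, O2-C7 rises to a double bond, and C8-C6 drops to a single bond. The step drawn here, read from left to right, is a retro-hetero-Diels-Alder loss of carbon dioxide from a 3,6-dihydro-2-pyranone to a diene.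

As a bench chemist I have two questions. How high is the saddle point on the way to the diene? And how far does that number differ from one level of theory to the next? The saddle point and the minima on both sides were optimised at B3LYP-D3(BJ)/def2-SVP, and every other level here is a single point on those structures. What follows is electronic energy at B3LYP-D3(BJ)/def2-SVP in the gas phase wherever nothing else is named, with each barrier counted from the reactant at its lowest located minimum.

Start with the level that found the geometry, where the step has a barrier in electronic energy above the reactant at its lowest located minimum at B3LYP-D3(BJ)/def2-SVP in the gas phase that comes to 44.5 kcal/mol. The first single point shows a barrier in electronic energy above the reactant at its lowest located minimum at B3LYP/6-31G(d)//B3LYP-D3(BJ)/def2-SVP in the gas phase that comes to 44.5 kcal/mol. A further level, with a different functional, returns a barrier in electronic energy above the reactant at its lowest located minimum at ωB97X-D/def2-SVP//B3LYP-D3(BJ)/def2-SVP in the gas phase that comes to 52.9 kcal/mol. Changing the basis set on that functional brings a barrier in electronic energy above the reactant at its lowest located minimum at ωB97X-D/6-311+G(d,p)//B3LYP-D3(BJ)/def2-SVP in the gas phase that comes to 48.9 kcal/mol. The remaining level yields a barrier in electronic energy above the reactant at its lowest located minimum at ωB97M-V/def2-TZVP//B3LYP-D3(BJ)/def2-SVP in the gas phase that comes to 50.5 kcal/mol.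

What about the two ends of the step? Carbon dioxide and the diene, set against the ring, come with a 6.2 kcal/mol reaction energy in electronic energy between the separate, relaxed molecules of the two sides at B3LYP-D3(BJ)/def2-SVP in the gas phase. The single points then show a 3.0 kcal/mol reaction energy in electronic energy between the separate, relaxed molecules of the two sides at B3LYP/6-31G(d)//B3LYP-D3(BJ)/def2-SVP in the gas phase, and also a 9.1 kcal/mol reaction energy in electronic energy between the separate, relaxed molecules of the two sides at ωB97X-D/def2-SVP//B3LYP-D3(BJ)/def2-SVP in the gas phase. The last two entries are a 3.4 kcal/mol reaction energy in electronic energy between the separate, relaxed molecules of the two sides at ωB97X-D/6-311+G(d,p)//B3LYP-D3(BJ)/def2-SVP in the gas phase and a 4.1 kcal/mol reaction energy in electronic energy between the separate, relaxed molecules of the two sides at ωB97M-V/def2-TZVP//B3LYP-D3(BJ)/def2-SVP in the gas phase.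

How far does each single point stand from the barrier at the optimisation level? For the first of them, going from B3LYP-D3(BJ)/def2-SVP to B3LYP/6-31G(d)//B3LYP-D3(BJ)/def2-SVP, in electronic energy in the gas phase, moves the barrier, counted from the reactant at its lowest located minimum, by 0.0 kcal/mol, which counts as about the same. For the next, going from B3LYP-D3(BJ)/def2-SVP to ωB97X-D/def2-SVP//B3LYP-D3(BJ)/def2-SVP, in electronic energy in the gas phase, raises the barrier, counted from the reactant at its lowest located minimum, by 8.3 kcal/mol. With the change of basis set, going from B3LYP-D3(BJ)/def2-SVP to ωB97X-D/6-311+G(d,p)//B3LYP-D3(BJ)/def2-SVP, in electronic energy in the gas phase, raises the barrier, counted from the reactant at its lowest located minimum, by 4.4 kcal/mol. And for the remaining one, going from B3LYP-D3(BJ)/def2-SVP to ωB97M-V/def2-TZVP//B3LYP-D3(BJ)/def2-SVP, in electronic energy in the gas phase, raises the barrier, counted from the reactant at its lowest located minimum, by 6.0 kcal/mol.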